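Consider the reactant end of the path, before any bond has started to change. The step as drawn, with labels on the reacting atoms, is `C[C:6](C)=[S+:7][O-:9].C[C:2]#[C:1]c1ccc(F)cc1>>C[C:6]1(C)[S:7][O:9][C:1](c2ccc(F)cc2)=[C:2]1C`. As drawn, from left to right, this step is a 1,3-dipolar cycloaddition of a sulfine (a thiocarbonyl oxide) to an alkyne.

On the left stand two separate molecules. The sulfine is `C[C:6](C)=[S+:7][O-:9]`. Its sulfur, S7, carries a formal positive charge and has two neighbours: C6 through a double bond and O9 through a single bond. O9 carries the formal negative charge and has S7 as its only neighbour. C6 bears two methyl groups, and these complete its substitution. The chain C6, S7, O9 therefore has a carbon at one end and an oxygen at the other.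

The alkyne is `C[C:2]#[C:1]c1ccc(F)cc1`. C1 and C2 are joined by a triple bond, and neither bears hydrogen. C2 bears a methyl group. C1 bears a para-fluorophenyl group, a benzene ring attached through one ring carbon, with fluorine at the para position. The two ends of the triple bond thus carry different groups.

Two bonds form in this step. C6-C2 is a new bond, and it joins the sulfine carbon bearing the two methyl groups to the alkyne carbon bearing the methyl group. O9-C1 is a new bond, and it joins the oxygen to the alkyne carbon bearing the aryl group. No bond is marked as breaking. C6-S7 drops to a single bond, and C2-C1 drops to a double bond. S7-O9 is drawn as a single bond on both sides of the arrow.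

The product is `C[C:6]1(C)[S:7][O:9][C:1](c2ccc(F)cc2)=[C:2]1C`. Its ring runs through C6, S7, O9, C1 and C2, with sulfur and oxygen adjacent. The formal charges on S7 and O9 are absent from this drawing. C6 now holds its two methyl groups, S7 and C2. C1 holds the aryl group and O9, and C2 keeps its methyl group. The two drawn ends state which atoms are joined and by which bonds, and they leave open where the saddle point lies between them. At the saddle point, the reacting atoms C6, S7, O9, C1 and C2 form a ring of five atoms.

A bond's progress is the share made of its change in Wiberg bond order from end to end of the path; the energies, electronic, in the gas phase, at B3LYP-D3(BJ)/def2-SVP, count from the complex of the two partners. The barrier comes to 25.4 kcal/mol, the reaction energy to -44.8 kcal/mol. The saddle point has C6-C2 at 2.21 Å (bond order 0.35) and O9-C1 at 2.23 Å (bond order 0.26). There the two forming bonds have come 30% of their way on the mean; in its class, 405 steps computed alike, the median is 30% and eight of ten lie between 28% and 31%: this step lies at that median. Cut in two at their median reaction energy, -57.5 kcal/mol, these steps stand so: the more downhill half has its saddle points at a median of 29%, the other half at 30%: within a point of each other: in this class the two halves do not part; this step is of the less downhill half. Its class beside two others computed alike, in the order of their median reaction energies; each gives that median and the median of how far the bonds have come at the saddle points: this step's own class, 405 steps: -57.5 kcal/mol, 30%; 657 steps of the kind a 1,3-dipolar cycloaddition of a diazo compound to an alkene: -23.3 kcal/mol, 34%; 210 steps of the kind a Diels-Alder reaction of an azine with an alkene: -7.0 kcal/mol, 42%. On a next step of this step's class allow for 2 points to either side of the class's median: eight of ten or more of its steps lie within that. The def2-SVP basis is too small for the bonds of oxidised sulfur. With the geometries unchanged, a better level, ωB97M-V/def2-TZVP, gives this step a barrier of 32.4 kcal/mol and a reaction energy of -38.6 kcal/mol. At ωB97M-V/def2-TZVP the median reaction energy for this step's class would be about -50 kcal/mol in place of -57.5 kcal/mol. At ωB97M-V/def2-TZVP the median reaction energy for the 1,3-dipolar cycloaddition of a diazo compound to an alkene would be about -31 kcal/mol in place of -23.3 kcal/mol. At ωB97M-V/def2-TZVP the median reaction energy for the Diels-Alder reaction of an azine with an alkene would be about -13 kcal/mol in place of -7.0 kcal/mol.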